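`C[C:7]1=[C:9](Cl)[CH2:3]S[CH2:1]1>>C[c:7]1[c:9](Cl)[cH:3]s[cH:1]1.[H][H]`

`C[C:7]1=[C:9](c2cccc(C#N)c2)[CH2:3]S[CH2:1]1>>C[c:7]1[c:9](-c2cccc(C#N)c2)[cH:3]s[cH:1]1.[H][H]`

The pair shown is made of two reactions of a single class: each time, from left to right as drawn, a loss of dihydrogen from a five-membered ring (a 1,4-elimination across the ring).

The chloro member and the 3-cyanophenyl member share one ring on the left-hand side: five atoms, with the sulfur between the methylene carbons C1 and C3, C1 joined to C7, C3 joined to C9, and a double bond C9-C7. C7 bears a methyl group. Each left-hand side is this single molecule. Each right-hand side holds two molecules, the ring with one hydrogen left on each of C1 and C3, and dihydrogen. The bond H3-H1 is new on the right-hand side, and it is the bond of dihydrogen. H3-C3 and C1-H1 are gone, one from each methylene carbon. In the ring as drawn, C3-C9 rises to a double bond, C7-C1 rises to a double bond, and C9-C7 drops to a single bond. The one group that is changed stands on C9: a chlorine atom in the chloro member, a 3-cyanophenyl ring in the 3-cyanophenyl member. It stands there on both sides of each reaction. The group is therefore on an atom whose ring bonds change, next to C3, the carbon that loses H3-C3. C1 is joined to C9 through C7.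

A reaction energy is, for both members, the difference between the separate, relaxed molecules of the two sides, left-hand side subtracted from right-hand side; the same structures, optimised at B3LYP-D3(BJ)/def2-SVP, are used for both kinds of energy, and the harmonic frequencies come from that level; the level B3LYP-D3(BJ)/def2-SVP and the gas phase are common to the four reaction energies; a difference of 1.0 kcal/mol or less is too close to call; above that, the lower reaction energy is the more negative or less positive one; a molecule's zero-point-corrected energy takes in, beside the electronic energy, the energy that its harmonic vibrations keep at absolute zero.

For the reaction energy in electronic energy the calculation returns 18.2 kcal/mol for the chloro member and 16.0 kcal/mol for the 3-cyanophenyl member, so that the 3-cyanophenyl member lies 2.2 kcal/mol lower.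

The reaction energies in the zero-point-corrected energy are 10.2 kcal/mol (the chloro member) and 8.2 kcal/mol (the 3-cyanophenyl member); the difference comes to 2.0 kcal/mol, and the lower value belongs to the 3-cyanophenyl member.

The difference, the 3-cyanophenyl member's reaction energy less the chloro member's, is itself a reaction energy: that of a formal exchange, the 3-cyanophenyl member's reaction run forwards and the chloro member's run backwards.

On going from electronic energy to the zero-point-corrected energy the reaction energy of the chloro member shifts by -8.0 kcal/mol, the one of the 3-cyanophenyl member by -7.8 kcal/mol; the difference between the two changes by 0.2 kcal/mol, from -2.2 kcal/mol to -2.0 kcal/mol.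

In this class, where 247 pairs of 215 reactions are counted, this change of the kind of energy shifts a reaction energy by 7.7 kcal/mol and the difference within a pair by 0.1 kcal/mol, median sizes; in eight pairs out of ten the difference changes by at most 0.1 kcal/mol; a lower member can be named in electronic energy in 97 pairs: in the zero-point-corrected energy the same member is lower in 89, the other in none, and the call is too close in 8; this pair is one of the pairs counted for the class.

If a further pair from the class is to be judged, the difference in the zero-point-corrected energy can be put equal to the one in electronic energy, a rule that is off by 0.1 kcal/mol or less eight times out of ten; of the 97 ranked pairs the ranking survives in 89; single reaction energies are shifted at least twice as much, 7.7 kcal/mol against 0.1 kcal/mol in the median; the accuracy of the harmonic treatment is not what these counts test.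

Carried over unchanged, this pair's difference would be off by 0.2 kcal/mol, outside the 0.1 kcal/mol allowed; in electronic energy as in the zero-point-corrected energy, the lower reaction energy belongs to the 3-cyanophenyl member.

How often such an estimate holds was counted on some computed cases of the class; for further cases it may hold less often.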